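In `C[C:1]1(C)[O:4][CH:6]=[C:2]1c1ccc([N+](=O)[O-])cc1>>C[C:1](C)=[C:2](c1ccc([N+](=O)[O-])cc1)[CH:6]=[O:4]`, O4-C1 is the bond that has to break, and the new double bonds to be made are O4-C6 and C2-C1. As drawn, from left to right, this step is a four-electron ring opening of a 2H-oxete.

The reactant is built around a four-membered ring of C1, O4, C6 and C2. O4 is the ring's one oxygen, and it links C1 to C6. C1 is the ring carbon with four single bonds: one to O4, one to C2 and one to each of its two methyl groups, with no hydrogen on it. C6 carries one hydrogen and is double-bonded to C2. C2 is joined to C1 and C6 within the ring, and its third partner is a phenyl ring with a nitro group in the para position.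

The product is an open-chain aldehyde with no four-membered ring. With O4-C1 gone, O4 has C6 as its one partner. O4-C6 rises to a double bond, and this makes C6 the aldehyde carbon, with its hydrogen beside the oxygen. C2-C1 rises to a double bond, and C6-C2 drops to a single bond. In the product, C2 bears the aldehyde group and the nitro-substituted phenyl ring at one end of the new carbon-carbon double bond, and C1 bears the two methyl groups at the other end.

Both levels are run on one set of geometries, from B3LYP-D3(BJ)/def2-SVP; the energies are electronic, in the gas phase; reaction energies are differences between the reactant and the product, each at its lowest located minimum. At B3LYP-D3(BJ)/def2-SVP this step's reaction energy is -17.4 kcal/mol; at ωB97M-V/def2-TZVP it is -15.5 kcal/mol: the reaction energy shifts by +1.9 kcal/mol. Over 319 counted steps of this class, shifts run from +2.6 kcal/mol to +5.8 kcal/mol in eight cases of ten, with a median of +4.3 kcal/mol; this step is among those counted and lies under that span. For a further step in this class, the estimate of the reaction energy at ωB97M-V/def2-TZVP is the value at B3LYP-D3(BJ)/def2-SVP plus 4.3 kcal/mol; 1.7 kcal/mol is the margin (how far that span reaches from its median); that margin is on the change of level alone. Applied to this step, the rule turns -17.4 kcal/mol into -13.1 kcal/mol (plus 4.3 kcal/mol), where ωB97M-V/def2-TZVP gives -15.5 kcal/mol; the difference, 2.4 kcal/mol, is outside the margin.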